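Question: which bonds does the step `CC[C:6]#[CH:2].C[BH:4]C>>CC[C:6](=[CH2:2])[B:4](C)C` make and break, and what stands at its reacting atoms? C6 of the alkyne `[CH:2]#[C:6]CC` carries an ethyl group, and its triple-bond partner C2 is the terminal carbon, with one hydrogen of its own. B4 of `C[BH:4]C` carries two methyl groups and the hydrogen H4. As drawn, from left to right, this step is a hydroboration of an alkyne by a free monomeric borane, boron and hydrogen adding to one side over four centres. On the product side stands one molecule, the alkenylborane `[CH2:2]=[C:6](CC)[B:4](C)C`. Two bonds are new there: C6-B4 and C2-H4. One bond is gone: B4-H4. The bond to boron stands at the internal alkyne carbon, the one with the ethyl group, and H4 is bonded to the terminal carbon. C6-C2 is drawn triple in the alkyne and double in the product. C2 is now a methylene end, its own hydrogen joined by H4. B4 is bonded to two carbons and a hydrogen in the borane and to three carbons in the product. Throughout this class two molecules become one; energies, geometries and harmonic frequencies alike come from B3LYP-D3(BJ)/def2-SVP, gas phase; a reaction energy here is the product side's energy less the reactant side's, taken between the separate, relaxed molecules of the two sides; each species counts as an ideal gas at 1 atm, 298.15 K. For this step the calculation gives a reaction energy of -50.7 kcal/mol in electronic energy and of -35.3 kcal/mol in free energy: its correction is +15.4 kcal/mol. By itself the entropy term is +11.7 kcal/mol: of two molecules' translation and rotation only one molecule's is left in the product; beside the entropy term stands +3.7 kcal/mol of zero-point energy and thermal enthalpy. Across all classes, over 22,021 computed steps in which two molecules become one (none larger than 28 non-hydrogen atoms), around a median of +18.1 kcal/mol, four in five of the corrections lie from +16.1 kcal/mol to +19.7 kcal/mol; where no class is known, add 18.1 kcal/mol to the electronic reaction energy and keep a margin of 2.0 kcal/mol. That count is mostly of cycloadditions, though, and a whole class of any kind can lie outside its margin, often at about 15 kcal/mol. Among 104 counted steps of this class the median correction is +15.4 kcal/mol; +13.8 kcal/mol to +16.6 kcal/mol holds four in five; the step told here stands inside that range. With the class known, add 15.4 kcal/mol to a further step's electronic reaction energy to get the one in free energy, with a margin of 1.6 kcal/mol (how far that range reaches from its median); a margin here is on the correction alone, not on the reaction energy's own accuracy. This step by the coarser rule: -32.6 kcal/mol, against -35.3 kcal/mol from the calculation, a gap of 2.7 kcal/mol, outside that rule's margin of 2.0 kcal/mol. With the class's median, -50.7 kcal/mol plus 15.4 kcal/mol, the estimate for this step, -35.3 kcal/mol, meets the computed value to the tenth; here the class's rule comes nearer.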